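`CC(C)/[CH:6]=[S+:2]/[O-:9].C1CC1[C:8]#[CH:3]>>CC(C)[C@@H:6]1[S:2][O:9][C:8](C2CC2)=[CH:3]1`

`CC(C)/[CH:6]=[S+:2]/[O-:9].FC(F)(F)[C:8]#[CH:3]>>CC(C)[C@H:6]1[S:2][O:9][C:8](C(F)(F)F)=[CH:3]1`

Taken from left to right as drawn, each of the two reactions is a 1,3-dipolar cycloaddition of a sulfine (a thiocarbonyl oxide) to an alkyne.

The single change between the two structures is the group on C8: a cyclopropyl group in the cyclopropyl member, a trifluoromethyl group in the trifluoromethyl member. On the left-hand side of each reaction stand two molecules. One is the sulfine, in which C6 carries an isopropyl group and a hydrogen and is doubly bonded to S2, with a formal positive charge on S2 and a formal negative charge on O9. The other is the alkyne, with the triple bond C3-C8, a hydrogen on C3 and the changed group on C8. On the right-hand side stands one neutral molecule, a five-membered ring of C6, S2, O9, C8 and C3. In both reactions the right-hand side has two bonds that the left-hand side lacks, C6-C3 and O9-C8. No pair of atoms loses its connection: C6-S2 drops to a single bond, and C3-C8 is a double bond on the right-hand side. The formal charges are gone. The changed group stands directly on C8, an atom whose bonds change: an alkyne carbon on the left-hand side, a ring carbon on the right-hand side.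

The reaction energies compared are electronic ones, for the gas phase; two reaction energies within 1.0 kcal/mol of each other are too close to call; otherwise the more negative one is named as the lower; reactants and products keep the structures optimised at B3LYP-D3(BJ)/def2-SVP, at whichever level their energy is computed; one definition serves both members: right-hand side less left-hand side, taken between the separate, relaxed molecules of the two sides.

At B3LYP/def2-SVP, -58.4 kcal/mol is computed as the reaction energy of the cyclopropyl member, -63.1 kcal/mol as that of the trifluoromethyl member, so that the trifluoromethyl member lies 4.7 kcal/mol lower.

Taken at B3LYP-D3(BJ)/def2-SVP, the reaction energy is -66.7 kcal/mol in the cyclopropyl member's case and -70.5 kcal/mol in the trifluoromethyl member's: a difference of 3.8 kcal/mol, and the trifluoromethyl member lies lower.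

On paper, the trifluoromethyl member's reaction forwards and the cyclopropyl member's backwards add up to an exchange, whose energy is the trifluoromethyl member's reaction energy less the cyclopropyl member's.

The shifts from B3LYP/def2-SVP to B3LYP-D3(BJ)/def2-SVP are -8.3 kcal/mol (the cyclopropyl member) and -7.4 kcal/mol (the trifluoromethyl member); the difference reads -4.7 kcal/mol at B3LYP/def2-SVP and -3.8 kcal/mol at B3LYP-D3(BJ)/def2-SVP and so changes by 0.9 kcal/mol.

In this class, where 617 pairs of 500 reactions are counted, 0.7 kcal/mol is the median size of a difference's change, 8.3 kcal/mol that of a reaction energy's shift; in eight pairs out of ten the change is 1.3 kcal/mol or less; ranking is possible at B3LYP/def2-SVP for 467 pairs: at B3LYP-D3(BJ)/def2-SVP the ranking comes out the same in 425, opposite in 1, too close to call in 41; the pairs counted for the class include this pair.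

Given a further pair from this class, estimate the difference at B3LYP-D3(BJ)/def2-SVP by the one at B3LYP/def2-SVP; eight times out of ten the two lie within 1.3 kcal/mol; in 425 of the 467 ranked pairs the lower member stays the same; for a single reaction energy the median shift is 8.3 kcal/mol: at least twice a difference's 0.7 kcal/mol; what is measured is the change of level, not the error of either level.

For this pair the rule is off by 0.9 kcal/mol, a miss within the 1.3 kcal/mol that covers eight pairs in ten; the trifluoromethyl member stays the lower member, at B3LYP/def2-SVP and at B3LYP-D3(BJ)/def2-SVP.

How often such an estimate holds was counted on some computed cases of the class; for further cases it may hold less often.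

The def2-SVP basis is too small for the bonds of oxidised sulfur. With the geometries unchanged, a better level, ωB97M-V/def2-TZVP, gives reaction energies of -54.3 kcal/mol for the cyclopropyl member and -57.6 kcal/mol for the trifluoromethyl member.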